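`Br[c:6]1o[cH:1][cH:4][cH:7]1.C[C:8](C=O)=[CH2:9]`

Take the ring of six atoms in which the bonds change: C6, C7, C4 and C1 from the ring that holds the oxygen, then C8 and C9 from the partner. Here is the reaction for the bromo member, with every reacting atom labelled: `Br[c:6]1o[cH:1][cH:4][cH:7]1.C[C:8](C=O)=[CH2:9]>>C[C@:8]1(C=O)[C@H:1]2O[C@:6](Br)([CH:7]=[CH:4]2)[CH2:9]1`. What happens in that ring? Two new bonds form, C6-C9 and C1-C8, and nothing breaks. C9-C8 drops to a single bond. C6-C7 and C4-C1 drop to single bonds as well, while C7-C4 rises to a double bond. The oxygen stays bonded to C6 and C1, and in the product it bridges those two carbons.

Now look at the partner, `[CH2:9]=[C:8](C)C=O`, which is the same in every member. C8 carries a methyl group and an aldehyde group, and C9 is a methylene end. Notice how the ends pair up. C6 takes up the methylene end, and C1, with its hydrogen, takes up C8. You are therefore looking at two new bonds between carbons that are substituted differently.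

What differs from member to member? Only the group on C6, and C6 is one of the atoms that takes up a new bond. The group sits directly on a reacting atom, then, and it stays there in the product, where C6 also holds the oxygen, C7 and C9. How can you sort the five? Go by the atom that joins the group to C6. Two members join through a halogen, the bromo member `Brc1ccco1` and the chloro member `Clc1ccco1`. The methoxy member `COc1ccco1` joins through oxygen, the methylthio member `CSc1ccco1` through sulfur, and the ethyl member `CCc1ccco1` through carbon.

So you have three questions to carry forward. How high is each barrier? Which other quantity changes from member to member along with it? And which of the two new bonds has come further at the transition state?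

Before any energy, a word on the ground rules: barriers are counted from the separated molecules; unless something else is named they are given in electronic energy, in the gas phase, at ωB97M-V/def2-TZVP//B3LYP-D3(BJ)/def2-SVP. The members are compared by their exo transition states, and the endo ones are left out. Start with the two halogen members, where the calculation finds that the barrier in electronic energy above the separated molecules at ωB97M-V/def2-TZVP//B3LYP-D3(BJ)/def2-SVP in the gas phase for the bromo member, 22.1 kcal/mol, and that for the chloro member, 22.1 kcal/mol, are about the same. Put the members joined through oxygen and sulfur side by side, and the computed result is that the barrier in electronic energy above the separated molecules at ωB97M-V/def2-TZVP//B3LYP-D3(BJ)/def2-SVP in the gas phase for the methylthio member, 22.0 kcal/mol, is higher than that for the methoxy member, 20.3 kcal/mol. The member joined through carbon comes out with a 21.3 kcal/mol barrier in electronic energy above the separated molecules at ωB97M-V/def2-TZVP//B3LYP-D3(BJ)/def2-SVP in the gas phase for the ethyl member. Across all five, you are dealing with a range of 1.8 kcal/mol between the lowest and the highest value of the barrier in electronic energy above the separated molecules at ωB97M-V/def2-TZVP//B3LYP-D3(BJ)/def2-SVP in the gas phase in the series.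

Now take one quantity at a time, and begin with the whole reaction. How much energy separates the two sides of the equation? In rising order of the reaction energy in electronic energy between the separate, relaxed molecules of the two sides at ωB97M-V/def2-TZVP//B3LYP-D3(BJ)/def2-SVP in the gas phase: the methoxy member, -14.4 kcal/mol, and the chloro member, -13.8 kcal/mol, and the bromo member, -13.7 kcal/mol, about the same; the methylthio member, -11.7 kcal/mol, and the ethyl member, -11.2 kcal/mol, about the same. Keep that order beside the barriers you already have.

Next, go to the transition state itself, and fix the meaning of two terms. Charges are IAO charges and bond orders are Wiberg bond orders in the IAO basis, at B3LYP-D3(BJ)/def2-SVP. Where does the saddle point stand on the way from the reactants to the product? The transition state is central in all five members. Can you put a figure on that? Take two members as samples: on average the two forming bonds stand at 41% of their change in bond order at the transition state of the bromo member, and on average the two forming bonds stand at 44% of their change in bond order at the transition state of the methylthio member.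

Which new bond has come further? Look at the methoxy member, where C6-C9 at the transition state of the methoxy member, 1.95 Å, is shorter than C1-C8, 2.38 Å, and C6-C9 is further along than C1-C8 at the transition state of the methoxy member. The ethyl member deserves a look too: at the transition state of the ethyl member, C1-C8 is less advanced than C6-C9. What about the bond to C8 across all five? In rising order of the length of C1-C8 at the transition state: the methoxy member, 2.38 Å, and the methylthio member, 2.39 Å, about the same; the chloro member, 2.49 Å, and the bromo member, 2.50 Å, and the ethyl member, 2.50 Å, about the same.

How evenly do the bonds change? The calculation finds a synchronicity of 0.64 at the transition state of the bromo member, a synchronicity of 0.65 at the transition state of the chloro member and a synchronicity of 0.62 at the transition state of the ethyl member. The remaining two members come with a synchronicity of 0.69 at the transition state of the methylthio member and a synchronicity of 0.72 at the transition state of the methoxy member.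

Now turn to the atom that carries the group. What charge does C6 bear at the saddle point? In rising order of the charge on C6 at the transition state: the methylthio member, 0.10 e; the bromo member, 0.13 e; the chloro member, 0.18 e; the ethyl member, 0.22 e; the methoxy member, 0.39 e. And what about C9, the atom it is bonding to? In rising order of the charge on C9 at the transition state: the methoxy member, -0.28 e; the bromo member, -0.25 e, and the chloro member, -0.25 e, and the ethyl member, -0.25 e, and the methylthio member, -0.25 e, about the same.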